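Which bonds change in the step `[H]/N=[C:4]1\C[CH:2]1[OH:6].O=[C:9]=[NH:5]>>[H]/N=[C:4](\C[CH:2]=[O:6])[C:9](=O)[NH2:5]`, and where does its barrier stand among the steps of its class? Two bonds have to be made, C9-C4 and N5-H6, and two have to be broken, C4-C2 and O6-H6. Steps of two public data sets, computed anew, with the same pattern of forming, breaking and order-changing bonds between the same elements make up its class. One reactant, `[H]/N=[C:4]1\C[CH:2]1[OH:6]`, is a cyclopropane ring of three carbons: C4, C2 and an unlabelled methylene carbon. C4 carries an imine, a double bond to a nitrogen that bears one hydrogen. C2 carries one hydrogen and a hydroxyl group, with O6 as its oxygen and H6 as its hydrogen. C4 and C2 are bonded directly to each other, and each is also bonded to the methylene carbon. The other reactant, `[NH:5]=[C:9]=O`, is isocyanic acid: C9 has a double bond to an oxygen and a double bond to N5, and N5 bears one hydrogen. The bond C4-C2 breaks, and the cyclopropane ring opens. C9-C4 forms, which joins the two molecules. O6-H6 breaks and N5-H6 forms, which carries H6 from O6 to N5. C2-O6 rises to a double bond, and C9-N5 drops to a single bond; the double bond from C9 to its oxygen stays as drawn. At the saddle point the reacting atoms form a ring of six atoms: C4, C2, O6, H6, N5 and C9. The product, `[H]/N=[C:4](\C[CH:2]=[O:6])[C:9]([NH2:5])=O`, is an open chain in which the methylene carbon is the one link between C4 and C2. New in it are an aldehyde group at C2 and a primary amide group at C4, with C9 as its carbonyl carbon and H6 as one of the two hydrogens on N5. Counted from the separated molecules: electronic energies, gas phase, geometries from B3LYP-D3(BJ)/def2-SVP throughout. This step's barrier reads 41.2 kcal/mol at M06-2X/def2-TZVP and 40.9 kcal/mol at ωB97M-V/def2-TZVP, a move by -0.3 kcal/mol. The 130 steps of its class computed alike show +0.6 kcal/mol in the median for that change, eight of ten between -0.6 kcal/mol and +1.4 kcal/mol: this step lies inside that span. In eight of ten or more of these steps the class's median, added to the barrier at M06-2X/def2-TZVP, gave the barrier at ωB97M-V/def2-TZVP to within 1.2 kcal/mol: on a next step of the class computed alike allow for that much. For this step the sum is 41.8 kcal/mol and the barrier at ωB97M-V/def2-TZVP 40.9 kcal/mol: 0.9 kcal/mol apart, within the allowance; with nothing added the two barriers lie 0.3 kcal/mol apart; this step is itself among the 130 steps counted.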